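Student: When somebody quotes "the barrier" for this cycloaddition, which number do they mean?

Tutor: Start with the structures as drawn. In `Cl[c:3]1o[cH:9][cH:1][cH:5]1` the chlorine sits on C3, next to the ring oxygen, and C9 on the other side of that oxygen carries only a hydrogen. In `C[C:6](C=O)=[CH2:8]` C6 bears both the methyl group and the aldehyde group, and C8 is a plain methylene end. The new bonds are C3-C6 and C9-C8, both of which form. C3-C5 and C1-C9 each drop to a single bond, C6-C8 drops to a single bond as well, and C5-C1 rises to a double bond. The reacting atoms make a ring of six at the saddle point, in the exo arrangement with the aldehyde carbonyl group s-cis to the reacting C6-C8 double bond, and the product is `C[C@@]1(C=O)C[C@H]2C=C[C@]1(Cl)O2`.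

From these structures alone, the forecaster reasoned that a furan ring gives up part of its stabilisation when it reacts as a diene. It thought that the aldehyde group should help the alkene, and that the methyl group on the same carbon should take some of that help back. It expected a further small cost from the s-cis arrangement and from the quaternary centre forming at C6. For the reaction energy, the forecaster argued that two new single bonds would be set against the lost ring stabilisation and the bridged skeleton, so that the energy released should be small.

Now a convention is needed: the level is ωB97M-V/def2-TZVP//B3LYP-D3(BJ)/def2-SVP in the gas phase and the energies are given in electronic energy, unless something else is named; a barrier is counted from the separated molecules. For this saddle point the calculation finds a barrier of 22.6 kcal/mol in electronic energy above the separated molecules at ωB97M-V/def2-TZVP//B3LYP-D3(BJ)/def2-SVP in the gas phase. The blind forecast of 23.0 kcal/mol for the barrier in electronic energy above the separated molecules at ωB97M-V/def2-TZVP//B3LYP-D3(BJ)/def2-SVP in the gas phase came out 0.4 kcal/mol too high, which counts as a hit. As for the energy of the whole step, the blind forecast of -8.0 kcal/mol for the reaction energy in electronic energy between the separate, relaxed molecules of the two sides at ωB97M-V/def2-TZVP//B3LYP-D3(BJ)/def2-SVP in the gas phase came out 6.0 kcal/mol too high.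

Next, change the kind of energy and keep the saddle point. With vibrations included, going from electronic energy to electronic energy with zero-point energy at B3LYP-D3(BJ)/def2-SVP in the gas phase raises the barrier, counted from the separated molecules, by 1.2 kcal/mol. One step on, going from electronic energy to enthalpy at B3LYP-D3(BJ)/def2-SVP in the gas phase moves the barrier, counted from the separated molecules, by 0.6 kcal/mol, which counts as about the same. The free energy of activation is the free energy of the transition state minus that of the chosen starting point, thermal and entropic terms included. Quoted that way, the same climb appears as a barrier of 37.4 kcal/mol in free energy (low modes after Grimme, 1 atm) above the separated molecules at ωB97M-V/def2-TZVP//B3LYP-D3(BJ)/def2-SVP in the gas phase. Referred to the other standard state, it is a barrier of 35.5 kcal/mol in free energy (low modes after Grimme, 1 M) above the separated molecules at ωB97M-V/def2-TZVP//B3LYP-D3(BJ)/def2-SVP in the gas phase.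

Finally, move the starting point of the count. The two molecules form a complex on their way in, and from there the computed value is a barrier of 24.6 kcal/mol in electronic energy above the complex of the two partners at ωB97M-V/def2-TZVP//B3LYP-D3(BJ)/def2-SVP in the gas phase.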